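`C[C:8]1=[CH:1][CH:5]=[CH:4]C1.O=C[C:6](Cl)=[CH2:9]`

Take the bonds that have to be made: C8-C9 and C4-C6 form, and those are the two new bonds of this reaction. What happens to the rest? C9-C6, C8-C1 and C5-C4 each drop to a single bond, and C1-C5 rises to a double bond. You will find no bond drawn as breaking outright. Follow the labels through the methyl case: `C[C:8]1=[CH:1][CH:5]=[CH:4]C1.O=C[C:6](Cl)=[CH2:9]>>C[C@:8]12C[C@H:4]([CH:5]=[CH:1]1)[C@:6](Cl)(C=O)[CH2:9]2`.

Now look at the two molecules. The diene `C[C:8]1=[CH:1][CH:5]=[CH:4]C1` is a ring of five carbons. Its two ends, C8 and C4, are the atoms that take up the new bonds. In `[CH2:9]=[C:6](Cl)C=O`, C9 and C6 are the two carbons of the double bond. How many atoms take part in the ring at the transition state? Count them with me: C8, C1, C5, C4, C6, C9. That is a ring of six atoms.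

What differs from member to member? You can see it at once: the group on C8. The molecule `[CH2:9]=[C:6](Cl)C=O` is the partner in all four members, with a chlorine and an aldehyde group on C6 and a methylene end at C9. Notice where the varied group stands. It sits directly on a reacting atom, the carbon that takes up the bond to C9, while C4 at the other end of the diene carries a hydrogen in every member.

How would you sort the four? Go by the atom that links the group to C8. In the methyl member and in the ethyl member, `CCC1=CC=CC1`, that atom is carbon. In the methoxy member, `COC1=CC=CC1`, it is oxygen, and in the chloro member, `ClC1=CC=CC1`, it is chlorine.

Two things are open now. How high is the climb in each member, and what else changes from member to member along with it? You need one convention for the energies: unless something else is named, an energy here is an electronic energy at ωB97M-V/def2-TZVP on geometries from B3LYP-D3(BJ)/def2-SVP in the gas phase, and a barrier is counted from the separated molecules.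

So, how high? In rising order of the barrier in electronic energy above the separated molecules at ωB97M-V/def2-TZVP//B3LYP-D3(BJ)/def2-SVP in the gas phase: the ethyl member, 10.9 kcal/mol, and the methyl member, 11.0 kcal/mol, about the same; the chloro member, 12.1 kcal/mol, and the methoxy member, 12.6 kcal/mol, about the same. That spread comes out as a range of 1.7 kcal/mol between the lowest and the highest value of the barrier in electronic energy above the separated molecules at ωB97M-V/def2-TZVP//B3LYP-D3(BJ)/def2-SVP in the gas phase in the series. And the method behind the geometries? Its barriers span a range of 2.1 kcal/mol between the lowest and the highest value of the barrier in electronic energy above the separated molecules at B3LYP-D3(BJ)/def2-SVP in the gas phase in the series.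

Now take one other quantity at a time, and set each beside that order yourself. Start with the two sides of the reaction, reactants and product. What is the reaction energy in each member? In rising order of the reaction energy in electronic energy between the separate, relaxed molecules of the two sides at ωB97M-V/def2-TZVP//B3LYP-D3(BJ)/def2-SVP in the gas phase: the chloro member, -32.3 kcal/mol, and the ethyl member, -31.4 kcal/mol, and the methyl member, -31.4 kcal/mol, about the same; the methoxy member, -28.3 kcal/mol.

Next, go to the transition state, and begin with the bond at the hydrogen-bearing end of the diene. How long is C4-C6 in each member? In rising order of the length of C4-C6 at the transition state: the methoxy member, 2.44 Å; the chloro member, 2.56 Å, and the methyl member, 2.56 Å, and the ethyl member, 2.57 Å, about the same. And what about the new bond at the end that carries the group? The optimised structures have C8-C9 at 2.02 Å at the transition state of the methyl member and C8-C9 at 2.02 Å at the transition state of the ethyl member. The remaining two have C8-C9 at 2.01 Å at the transition state of the methoxy member and C8-C9 at 2.03 Å at the transition state of the chloro member.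

Lengths are one measure, and bond orders are another: bond orders are Wiberg bond orders in the IAO basis, at B3LYP-D3(BJ)/def2-SVP. Where on the path do these structures stand? The transition state is early in all four members. Which of the two new bonds has come further? At the transition state of the methyl member, C4-C6 is less advanced than C8-C9. In figures, C8-C9 has made 50% of its change in bond order at the transition state of the methyl member, while C4-C6 has made 21% of its change in bond order. Put ethyl on C8 and you find that C8-C9 has made 50% of its change in bond order at the transition state of the ethyl member, while C4-C6 has made 21% of its change in bond order. Put oxygen on C8 and you find that C8-C9 has made 50% of its change in bond order at the transition state of the methoxy member, while C4-C6 has made 26% of its change in bond order. Finally, with chlorine on C8, C8-C9 has made 49% of its change in bond order at the transition state of the chloro member, while C4-C6 has made 22% of its change in bond order.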